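`CNC[C:2](=O)[O:6][CH3:1]`

Which bonds change when this methyl ester splits into an aldehyde and formaldehyde?

The ring of atoms in which the bonds change holds four members at the saddle point, C2, O6, C1 and H1, in the reaction drawn as `CNC[C:2](=O)[O:6][CH3:1]>>CNC[CH:2]=O.[O:6]=[CH2:1]`. The steps classed with this one are steps that start from one molecule, taken from two public data sets and computed anew; they share one pattern of bonds with it: a carbon-hydrogen bond forms, a carbon-hydrogen bond breaks, a carbon-oxygen bond breaks and a carbon-oxygen single bond becomes a double bond. The class takes in which changing bonds share an atom and leaves out all else in a structure; in size the members go up to 9 non-hydrogen atoms.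

Start with the reactant, `CNC[C:2](=O)[O:6][CH3:1]`, a methyl ester. C2 is its carbonyl carbon: it carries a doubly bonded oxygen, the ester oxygen O6 and a methylene group, and that methylene group bears a methylamino group. O6 joins C2 to C1, the methyl carbon, and C1 carries H1 and two further hydrogens. Four bonds are in play. The C1-H1 bond breaks and the C2-H1 bond forms, which hands H1 from the methyl carbon over to the carbonyl carbon. The C2-O6 bond breaks as well, and that cuts the molecule into two fragments. O6-C1 rises to a double bond. One product is `CNC[CH:2]=O`, an aldehyde whose C2 now bears the former H1 where O6 stood. The other is `[CH2:1]=[O:6]`, formaldehyde, with its new double bond between C1 and O6.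

The two barriers are taken from the minimum at the reactant end of the path; one level serves throughout, B3LYP-D3(BJ)/def2-SVP in the gas phase, for geometries and harmonic frequencies too; in this class one molecule passes through the saddle point. A barrier with zero-point energy is the electronic barrier plus the change in the energy that vibrations retain at absolute zero. With zero-point energy the barrier of this step reads 74.0 kcal/mol, in electronic energy 78.1 kcal/mol: they differ by the correction, -4.1 kcal/mol. Among 63 steps of this class the correction runs from -5.5 kcal/mol to -3.4 kcal/mol in four cases of five, with -4.3 kcal/mol as its median; the step told here lies inside that range. On a further step of the class take 4.3 kcal/mol off the electronic barrier and keep a margin of 1.2 kcal/mol: that held in at least four of five counted steps. Tried on this step: 78.1 kcal/mol with 4.3 kcal/mol taken off comes to 73.8 kcal/mol; the calculation gives 74.0 kcal/mol: 0.2 kcal/mol off, inside the margin.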